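Notes to self, starting at the reactant end with both partners still intact. One partner is `CC(C)[C:7]#[N+:9][O-:1]`: an isopropyl group on C7, C7 triply bonded to N9, and N9 carrying O1, with the formal plus on N9 and the formal minus on O1. The other is `CS/[CH:5]=[CH:6]/C`: an alkene C5=C6 with the methylthio group on C5 and a methyl group on C6, drawn trans. The product is `CS[C@@H:5]1[O:1][N:9]=[C:7](C(C)C)[C@H:6]1C`, a five-membered ring made of O1, N9, C7, C6 and C5.

Reading the change off the drawings: C7-C6 forms and O1-C5 forms. C7-N9 drops to a double bond, and C6-C5 drops to a single bond. The isopropyl group stays on C7, the methylthio group ends up on the ring carbon next to O1, and the methyl group on the ring carbon next to C7. At the transition state the reacting atoms form a ring of five atoms.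

Questions to carry along the path. Where in the stretch of bond changes does the top of the energy profile sit? How long are the two new bonds there? Do they close together or one after the other? How high is the climb?

Conventions, so I do not mix things up when rereading: the level is B3LYP-D3(BJ)/def2-SVP in the gas phase and the energies are given in electronic energy, unless something else is named; a barrier is counted from the complex of the two partners. Also, bond orders are Wiberg bond orders in the IAO basis and charges are IAO charges.

Now walk along the path. The place to stop is the top of the profile, and the things to look at there are the two gaps between the partners, from C7 to C6 and from O1 to C5. In the calculation, 28% into the stretch of the path in which the bonds change, the electronic energy at B3LYP-D3(BJ)/def2-SVP in the gas phase stands at 16.2 kcal/mol above the complex of the two partners; C7-C6 is 2.14 Å long (bond order 0.32), O1-C5 is 2.49 Å long (0.18). As for position, the transition state lies at 28% of the stretch of the path in which the bonds change.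

That stop carries the height of the climb as well. For the path's own level the computed value is a barrier of 16.2 kcal/mol in electronic energy above the complex of the two partners at B3LYP-D3(BJ)/def2-SVP in the gas phase. Single points on the same geometries yield a barrier of 19.0 kcal/mol in electronic energy above the complex of the two partners at ωB97M-V/def2-TZVP//B3LYP-D3(BJ)/def2-SVP in the gas phase.

Next thing to look at: the product end of the stretch, same two contacts, to see what the ring looks like there and where the energy stands. The optimised path shows that 98% into the stretch of the path in which the bonds change, the electronic energy at B3LYP-D3(BJ)/def2-SVP in the gas phase stands at 26.7 kcal/mol below the complex of the two partners; C7-C6 is 1.54 Å long (bond order 0.96), O1-C5 is 1.61 Å long (0.84).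

That leaves the question of sequence for the two ring-closing bonds. Over the whole path, along the path O1-C5 lags behind C7-C6.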